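Notes to self, starting from the drawing: `CC(=O)OC[C:4]1=[CH:1][C@H:9](C)[O:3]1>>CC(=O)OC[C:4](/[CH:1]=[CH:9]/C)=[O:3]`. The left structure has a ring of four atoms, running O3, C4, C1, C9 and back to O3. C4 carries a methylene arm, and that methylene is joined through oxygen to an acetate ester. C1 carries one hydrogen and nothing else. C9 is the stereocentre, with a methyl group and a hydrogen on it, and it is bonded to the ring oxygen O3. The ester arm stands on C4 and the methyl stands on C9, at the two carbons flanking O3.

As drawn, from left to right, this step is a four-electron ring opening of a 2H-oxete.

Now the bookkeeping from the two drawings. O3-C9 breaks. O3-C4 rises to a double bond, which makes C4 a ketone carbon. C1-C9 rises to a double bond, drawn trans in the product. C4-C1 drops to a single bond. All four changes belong to this one step, and the ester arm and the methyl group stay attached throughout.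

The bond orders are of Wiberg's kind, in the IAO basis and the charges are IAO charges, at B3LYP-D3(BJ)/def2-SVP.

Questions to carry along: how stretched is the breaking bond at the saddle point, and how far has each bond moved there? Does the oxygen take up charge as it parts from C9? How high is the climb, and where does the step end?

The saddle point has a single imaginary frequency of 606i cm-1. The breaking bond starts with an O3-C9 distance of 1.48 Å at the reactant end of the path and reaches an O3-C9 distance of 1.96 Å at the transition state. In the same structure the calculation has a bond order of 0.52 for O3-C9. O3-C9 has covered 45% of the way to its product bond order. The three bonds of changing order show a bond order of 1.33 for O3-C4, a bond order of 1.23 for C1-C9 and a bond order of 1.50 for C4-C1.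

On the charge question, the oxygen carries -0.39 e on O3 at the reactant end of the path and -0.45 e on O3 at the transition state. Its partner carbon carries 0.12 e on C9 at the reactant end of the path and 0.12 e on C9 at the transition state.

Where does this point lie on the path? This is a central transition state. Along the path the bonds change in one stage.

Now the energies. Barriers are counted from the minimum at the reactant end of the path; unless something else is named they are given in electronic energy, in the gas phase, at ωB97M-V/def2-TZVP//B3LYP-D3(BJ)/def2-SVP. The climb comes out as a 24.6 kcal/mol barrier in electronic energy above the minimum at the reactant end of the path at ωB97M-V/def2-TZVP//B3LYP-D3(BJ)/def2-SVP in the gas phase. A polar continuum is worth one check: going from the gas phase to a conductor-like polarizable continuum model of acetonitrile at B3LYP-D3(BJ)/def2-SVP, in electronic energy, lowers the barrier, counted from the reactant at its lowest located minimum, by 1.3 kcal/mol. The step ends with a reaction energy of -24.5 kcal/mol in electronic energy between the minima at the two ends of the path at ωB97M-V/def2-TZVP//B3LYP-D3(BJ)/def2-SVP in the gas phase.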